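`C=[C:9](O)/[C:4](=[N:8]\N)[NH2:7]`

Notes to self on the shift of C9 from carbon to nitrogen. What the forecaster could see: the two drawn structures, the list of bonds that change, the level and the medium. What it could not see: any energy, length, bond order or charge from the calculation.

The structures come before anything else. The reactant is `C=[C:9](O)/[C:4](=[N:8]\N)[NH2:7]` and the product is `C=[C:9](O)[N:8](N)[C-:4]=[NH2+:7]`. In the reactant C9, which carries the hydroxyl group and the terminal methylene, is bonded to C4. C4 also holds the amino nitrogen N7 and is double-bonded to N8, and N8 carries a further amino group. In the product C9 sits on N8. So C9-N8 forms and C4-C9 breaks, and C4 is left with two neighbours, N8 and N7, drawn with a negative formal charge on C4 and a positive one on N7. C9, C4 and N8 are the three reacting atoms, and they make up a ring of three atoms at the transition state.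

Now the forecast, retold briefly. The forecaster pictured C9 sliding across from C4 to N8 while partly bonded to both. It reasoned that the step gives up a strong carbon-carbon bond and the conjugated framework to create a divalent carbon, so the product should lie well above the reactant. The forecaster thought the way back from the product would cost comparatively little. The forward barrier was expected to be the energy difference plus that return barrier. From the same reasoning the forecaster inferred that the transition state would be late and would look like the product. C4-C9 should then be strongly stretched at the saddle point, and C9-N8 was expected to be already fairly short.

On to the geometry from the calculation. For reference, the optimised structures have C4-C9 at 1.50 Å at the reactant end of the path and C9-N8 at 1.42 Å at the product end of the path. At the saddle point the new bond comes out as C9-N8 at 1.74 Å at the transition state. The forecast of 1.75 Å for C9-N8 came out 0.01 Å too long, which counts as a hit. The bond that is being given up is found as C4-C9 at 1.74 Å. For this second distance, the forecast of 2.05 Å for C4-C9 came out 0.31 Å too long.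

Next question: how far have the bonds come in terms of bond order? A convention to fix beforehand: by bond order is meant the Wiberg bond order in the IAO basis, by charge the IAO charge, at B3LYP-D3(BJ)/def2-SVP. The saddle point shows a bond order of 0.55 for C9-N8 at the transition state and a bond order of 0.53 for C4-C9. The two bonds from C4 to its nitrogens stand at a bond order of 1.33 for C4-N7 and a bond order of 1.15 for C4-N8. Expressed as progress, C9-N8 stands at 54% of its change in bond order, and C4-C9 stands at 49% of its change in bond order. On average the two forming and breaking bonds stand at 51% of their change in bond order. As to where the transition state lies, the blind forecast that the transition state would be late does not hold: this is a central transition state. Also worth noting for later: along the path the bonds change in one stage.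

Charges, each atom with its reactant value beside it. The migrating carbon goes from C9 with a charge of 0.18 e at the reactant end of the path to C9 with a charge of 0.25 e at the transition state. The carbon it leaves goes from C4 with a charge of 0.23 e at the reactant end of the path to C4 with a charge of -0.09 e at the transition state. The nitrogen that receives it goes from N8 with a charge of -0.31 e at the reactant end of the path to N8 with a charge of -0.17 e at the transition state.

Finally the energies. Convention for these notes: energies are given in electronic energy at ωB97M-V/def2-TZVP//B3LYP-D3(BJ)/def2-SVP in the gas phase, unless something else is named, and a barrier is counted from the minimum at the reactant end of the path. Between the two ends the computed path has a 36.0 kcal/mol reaction energy in electronic energy between the minima at the two ends of the path at ωB97M-V/def2-TZVP//B3LYP-D3(BJ)/def2-SVP in the gas phase. For the climb I have three functionals on the same geometries. One gives an 82.2 kcal/mol barrier in electronic energy above the minimum at the reactant end of the path at B3LYP-D3(BJ)/def2-SVP in the gas phase. Another gives a 79.3 kcal/mol barrier in electronic energy above the minimum at the reactant end of the path at M06-2X/def2-TZVP//B3LYP-D3(BJ)/def2-SVP in the gas phase. The reference value is an 80.1 kcal/mol barrier in electronic energy above the minimum at the reactant end of the path at ωB97M-V/def2-TZVP//B3LYP-D3(BJ)/def2-SVP in the gas phase. On the height of that climb, the blind forecast of 70.0 kcal/mol for the barrier in electronic energy above the minimum at the reactant end of the path at ωB97M-V/def2-TZVP//B3LYP-D3(BJ)/def2-SVP in the gas phase came out 10.1 kcal/mol too low. At this level the way back from the product, forecast to cost comparatively little, instead costs more than the reaction energy itself.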